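A: Bonds to make and break in `CO/[CH:6]=[CH:9]/[CH2:8][CH2:7]/[CH:4]=[CH:2]/C>>CO[C@H:6]([C@@H:2](C)[CH:4]=[CH2:7])[CH:9]=[CH2:8]`: C2-C6 forms, C7-C8 breaks.

B: Where do those atoms sit in the reactant?

A: Read the chain from the oxygen end. The methoxy group stands on C6, and C6 is double-bonded to C9. Then C9 carries C8, C8 carries C7, and C7 carries C4. C4 is double-bonded to C2, which bears the methyl group.

B: So the two double bonds are separated by the methylene carbons C7 and C8?

A: Yes. C7-C8 is the single bond in the middle of the six carbons from C6 to C2, and C2 and C6 are the two ends of that stretch that have to meet.

B: What happens to the double bonds?

A: They move along the chain. C9-C6 drops to a single bond and C8-C9 rises to a double bond. On the other side, C2-C4 drops to a single bond and C4-C7 rises to a double bond.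

B: And the product as drawn?

A: C6 holds the methoxy group, a hydrogen, C2 and a vinyl group built from C9 and C8. C2 holds the methyl group, a hydrogen, C6 and a vinyl group built from C4 and C7. C2 and C6 are now saturated carbons with four neighbours each, and both are stereocentres as drawn. C7 and C8 are now terminal methylene carbons on separate vinyl groups.

B: Do the groups outside those six carbons take part?

A: The methoxy group and the methyl group keep their bonds as drawn. Each side of the reaction has two carbon-carbon double bonds.

B: And the transition state?

A: There the reacting atoms form a ring of six atoms, in the order C2, C4, C7, C8, C9, C6, and the ring is a chair.

B: How high is that pass?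

A: Energies are electronic, at B3LYP-D3(BJ)/def2-SVP; the barrier is counted from the minimum at the reactant end of the path; each number in a solvent rests on single points at the gas-phase geometries and is set against the gas phase; 0.5 kcal/mol or less counts as about the same. For the chair saddle point the calculation finds a barrier of 36.2 kcal/mol in the gas phase.

B: In acetonitrile the conductor-like model raises the barrier by 0.2 kcal/mol and SMD raises it by 0.8 kcal/mol: the first counts as about the same as in the gas phase.

A: In toluene the conductor-like model raises the barrier by 0.1 kcal/mol and SMD raises it by 0.8 kcal/mol: the first counts as about the same as in the gas phase.

B: In the conductor-like model the barrier comes out about the same in acetonitrile and in toluene: 0.1 kcal/mol apart.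

A: By charge is meant the IAO charge.

B: The labelled atoms are the six chain carbons C2, C4, C7, C8, C9 and C6, and at them C2-C6 forms, C7-C8 breaks, C4-C7 and C8-C9 rise to double bonds, and C2-C4 and C9-C6 drop to single bonds.

A: At the transition state the labelled atoms bear about as much charge, signs aside, as at the reactant end of the path. In every 100 steps computed alike whose labelled atoms bear about as much charge, signs aside, at the transition state, acetonitrile in the conductor-like model lowers the barrier in 51, raises it in 16 and leaves it about the same in 33: this step belongs to the 33 with about the same barrier; in SMD acetonitrile raises this step's barrier.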